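`C/[N+:1]([CH2-:6])=[CH:7]\C#N.CN(C)C(=O)[CH:9]=[CH2:4]`

Student: How high is the barrier when these two molecules close a ring, and what does the transition state look like?

Let me begin with a forecaster who saw only the drawn structures. The forecaster thought at once of a ring closure in which both new bonds would be made through one transition state. The forecaster reasoned that the two carbon ends of the three-atom unit should differ. It reasoned that C6, a plain methylene end with the formal negative charge, should carry the nucleophilic character. The cyano group on C7 was expected to draw electron density away, so that C7 should be the poorer nucleophile. On the alkene, the forecaster judged that the terminal C4 should be the electrophilic position, and that C9 should be the poorer one of the two ends. From this pairing the forecaster expected C6-C4 to be the shorter of the two contacts at the saddle point, and it expected C7-C9 to be the longer. On the energy, the forecaster argued that the reaction should be fast, and it thought that the cyano group would temper the reactivity so that some barrier would remain. With the new bonds still long, the forecaster expected the saddle point to lie early on the path.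

Now to the molecules themselves, and then to the calculation. To fix the names, partner A is `[CH2-:6]/[N+:1](C)=[CH:7]/C#N`, which bears N1, C6 and C7, and partner B is `[CH2:4]=[CH:9]C(=O)N(C)C`, which bears C4 and C9. The whole change is `C/[N+:1]([CH2-:6])=[CH:7]\C#N.CN(C)C(=O)[CH:9]=[CH2:4]>>CN(C)C(=O)[C@@H:9]1[C@H:7](C#N)[N:1](C)[CH2:6][CH2:4]1`. Read off the drawing, C7-C9 forms and C6-C4 forms, and these two new bonds join the partners into a ring. The product `CN(C)C(=O)[C@H]1CCN(C)[C@H]1C#N` is a five-membered ring holding one nitrogen, with the cyano group and the dimethylamide group on neighbouring ring carbons. The transition state treated here is the endo one, with the amide carbonyl group s-cis to the reacting C4-C9 double bond, and the path has a single stage.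

Geometry comes before energy, one contact at a time. The optimised saddle point has C7-C9 measuring 2.60 Å at the transition state. The forecast of 2.60 Å for C7-C9 came out exactly right, which counts as a hit. The other contact is found as C6-C4 measuring 2.26 Å. For this second distance, the forecast of 2.22 Å for C6-C4 came out 0.04 Å too short, which counts as a hit. For scale, the finished ring has C7-C9 measuring 1.59 Å at the product end of the path and C6-C4 measuring 1.55 Å.

How far have the bonds themselves come? A convention is needed here: bond orders are Wiberg bond orders in the IAO basis and charges are IAO charges, at B3LYP-D3(BJ)/def2-SVP. By that measure C7-C9 has made 17% of its change in bond order at the transition state, and C6-C4 has made 30% of its change in bond order. Over both, the two forming bonds have made 23% of their change in bond order on average. The calculation also assigns a synchronicity of 0.72 at the transition state. On where the saddle point lies along the path, the blind forecast that the transition state would be early holds: this is an early transition state.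

Electrons move between the partners as well: partner A has given up 0.13 e of charge at the transition state. The frontier orbitals can be set beside this, where the gap from the HOMO of partner B to the LUMO of partner A at B3LYP-D3(BJ)/def2-SVP, 5.1 eV, is larger than the gap from the HOMO of partner A to the LUMO of partner B at B3LYP-D3(BJ)/def2-SVP, 4.2 eV.

That leaves your question about the height. One more convention: unless something else is named, an energy here is an electronic energy at ωB97M-V/def2-TZVP on geometries from B3LYP-D3(BJ)/def2-SVP in the gas phase, and a barrier is counted from the complex of the two partners. Splitting the energy of the saddle point into parts, the 7.1 kcal/mol of electronic energy to distort partner A, the 4.2 kcal/mol of electronic energy to distort partner B and the electronic interaction energy of -23.6 kcal/mol between them add up to the barrier of -12.3 kcal/mol in electronic energy above the separated molecules at B3LYP-D3(BJ)/def2-SVP in the gas phase. At the far end of the path the product lies at a reaction energy in electronic energy between the minima at the two ends of the path at ωB97M-V/def2-TZVP//B3LYP-D3(BJ)/def2-SVP in the gas phase that comes to -50.2 kcal/mol. For the climb out of the complex, the computed value is a 4.6 kcal/mol barrier in electronic energy above the complex of the two partners at ωB97M-V/def2-TZVP//B3LYP-D3(BJ)/def2-SVP in the gas phase. The blind forecast of 9.0 kcal/mol for the barrier in electronic energy above the complex of the two partners at ωB97M-V/def2-TZVP//B3LYP-D3(BJ)/def2-SVP in the gas phase came out 4.4 kcal/mol too high.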